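`C=C[N:3]=[N+:8]=[N-:1].C[C:5]#[C:2]c1ccoc1`

On the azide, N3 carries the vinyl group, N8 stands in the middle and N1 is the bare end; on the alkyne, C5 carries the methyl group and C2 carries the furan ring. Written out with those labels, the step is `C=C[N:3]=[N+:8]=[N-:1].C[C:5]#[C:2]c1ccoc1>>C=C[n:3]1[n:8][n:1][c:2](-c2ccoc2)[c:5]1C`. As drawn, from left to right, this step is a 1,3-dipolar cycloaddition of an azide to an alkyne. Two bonds form, N3-C5 and N1-C2, and the product carries a five-membered ring. The methyl group on C5 ends up beside the vinyl group on N3.

The forecaster judged that the methyl group and the furan ring would do little to polarize the alkyne. It reasoned that neither partner was strongly polarized toward the other. It thought the vinyl group would not make the azide markedly more electrophilic. Another cost was expected from substituents at both ends of the alkyne. The forecaster concluded that the barrier would sit toward the upper end for a thermal addition. The forecaster reasoned that trading two pi bonds for two new single bonds would make the step strongly downhill. It expected the methyl group beside the vinyl group in the product to trim that gain.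

Now for the numbers: here the level is ωB97M-V/def2-TZVP//B3LYP-D3(BJ)/def2-SVP in the gas phase, energies are told in electronic energy and a barrier is measured from the separated molecules, save where something else is named. The calculation arrives at a barrier of 21.5 kcal/mol above the separated molecules, in electronic energy at ωB97M-V/def2-TZVP//B3LYP-D3(BJ)/def2-SVP in the gas phase. Turning to the height of that climb, the blind forecast of 27.0 kcal/mol for the barrier in electronic energy above the separated molecules at ωB97M-V/def2-TZVP//B3LYP-D3(BJ)/def2-SVP in the gas phase was 5.5 kcal/mol too high.

Adding the vibrational ground state brings a barrier of 22.2 kcal/mol above the separated molecules, in electronic energy with zero-point energy at ωB97M-V/def2-TZVP//B3LYP-D3(BJ)/def2-SVP in the gas phase. The next step up the ladder yields a barrier of 21.8 kcal/mol above the separated molecules, in enthalpy at ωB97M-V/def2-TZVP//B3LYP-D3(BJ)/def2-SVP in the gas phase. The next quantity is the work needed to carry the starting molecules to the saddle point, with heat and entropy both counted, and it sets how fast a step can go. The plain treatment of the vibrations yields a barrier of 34.8 kcal/mol above the separated molecules, in free energy (harmonic, 1 atm) at ωB97M-V/def2-TZVP//B3LYP-D3(BJ)/def2-SVP in the gas phase. Changing the treatment of the low modes gives a barrier of 35.4 kcal/mol above the separated molecules, in free energy (low modes after Grimme, 1 atm) at ωB97M-V/def2-TZVP//B3LYP-D3(BJ)/def2-SVP in the gas phase. Moving to the other standard state gives a barrier of 33.5 kcal/mol above the separated molecules, in free energy (low modes after Grimme, 1 M) at ωB97M-V/def2-TZVP//B3LYP-D3(BJ)/def2-SVP in the gas phase. The harmonic counterpart comes to a barrier of 32.9 kcal/mol above the separated molecules, in free energy (harmonic, 1 M) at ωB97M-V/def2-TZVP//B3LYP-D3(BJ)/def2-SVP in the gas phase.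

The other starting point is the complex that the two partners form. From there the step faces a barrier of 25.8 kcal/mol above the complex of the two partners, in electronic energy at ωB97M-V/def2-TZVP//B3LYP-D3(BJ)/def2-SVP in the gas phase. The same start gives a barrier of 27.1 kcal/mol above the complex of the two partners, in free energy (low modes after Grimme, 1 atm) at ωB97M-V/def2-TZVP//B3LYP-D3(BJ)/def2-SVP in the gas phase. Counted from the complex of the two partners the barrier in electronic energy at B3LYP-D3(BJ)/def2-SVP in the gas phase is 6.1 kcal/mol higher than counted from the separated molecules. One caution: in a basis of this size each partner borrows the other's basis functions once the two are close, which lowers the complex and the transition state by a few kcal/mol against the separated molecules (basis-set superposition).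

Now to where the step leads. The path closes with a -65.8 kcal/mol reaction energy between the minima at the two ends of the path, in electronic energy at ωB97M-V/def2-TZVP//B3LYP-D3(BJ)/def2-SVP in the gas phase. The geometry method shows a -63.1 kcal/mol reaction energy between the minima at the two ends of the path, in electronic energy at B3LYP-D3(BJ)/def2-SVP in the gas phase. The step has a -70.5 kcal/mol reaction energy between the separate, relaxed molecules of the two sides, in electronic energy at ωB97M-V/def2-TZVP//B3LYP-D3(BJ)/def2-SVP in the gas phase. The blind forecast of -58.0 kcal/mol for the reaction energy in electronic energy between the separate, relaxed molecules of the two sides at ωB97M-V/def2-TZVP//B3LYP-D3(BJ)/def2-SVP in the gas phase was 12.5 kcal/mol too high.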